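In `N#C/[CH:7]=[CH:5]/[CH:2]=[CH2:6].CC[CH:3]=[S:9]>>CC[C@@H:3]1[CH2:6][CH:2]=[CH:5][C@H:7](C#N)[S:9]1`, the bonds C6-C3 and C7-S9 have to form. No connection between atoms is lost outright: C3-S9, C6-C2 and C5-C7 each drops to a single bond, and C2-C5 rises to a double bond. C6 is the methylene end of the diene `[CH2:6]=[CH:2]/[CH:5]=[CH:7]/C#N`, and C7 is the end that bears the cyano group. C3 is the carbon of the thiocarbonyl compound `CC[CH:3]=[S:9]`, with its ethyl group, and S9 is its sulfur. The inner carbons C2 and C5 gain no new neighbour. Both ends of the diene reach the two atoms of the thiocarbonyl group, so a ring closes. As drawn, from left to right, this step is a hetero-Diels-Alder reaction of a diene with a thiocarbonyl compound. At the transition state the reacting atoms form a ring of six atoms, and its shape is endo.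

This saddle point is one structure, yet the barrier attached to it is a number that depends on how it is counted. How high does the saddle point lie above the starting molecules? With the structures held fixed, how far does that number move from one level of theory to another? And what energy separates the two ends of the path?

Here the level is ωB97M-V/def2-TZVP//B3LYP-D3(BJ)/def2-SVP in the gas phase, energies are told in electronic energy and a barrier is measured from the separated molecules, save where something else is named. For this saddle point the calculation arrives at a barrier of 12.2 kcal/mol above the separated molecules, in electronic energy at ωB97M-V/def2-TZVP//B3LYP-D3(BJ)/def2-SVP in the gas phase. Now the structures stay untouched and only the method of evaluating their energy is replaced. One set of structures, the saddle point and the minima on both sides as optimised at B3LYP-D3(BJ)/def2-SVP, gives a barrier in electronic energy above the separated molecules in the gas phase of 5.6 kcal/mol at B3LYP-D3(BJ)/def2-SVP, 6.1 kcal/mol at B3LYP-D3(BJ)/6-31G(d), 8.8 kcal/mol at B3LYP-D3(BJ)/def2-TZVP, 12.6 kcal/mol at ωB97X-D/6-311+G(d,p) and 12.2 kcal/mol at ωB97M-V/def2-TZVP. The level at which the structures were optimised serves as the reference for each shift. For the first comparison, in electronic energy in the gas phase, the change from B3LYP-D3(BJ)/def2-SVP to B3LYP-D3(BJ)/6-31G(d)//B3LYP-D3(BJ)/def2-SVP moves the barrier, counted from the separated molecules, by 0.5 kcal/mol: the two values count as about the same. In a second comparison, in electronic energy in the gas phase, the change from B3LYP-D3(BJ)/def2-SVP to B3LYP-D3(BJ)/def2-TZVP//B3LYP-D3(BJ)/def2-SVP raises the barrier, counted from the separated molecules, by 3.2 kcal/mol. In a third comparison, in electronic energy in the gas phase, the change from B3LYP-D3(BJ)/def2-SVP to ωB97X-D/6-311+G(d,p)//B3LYP-D3(BJ)/def2-SVP raises the barrier, counted from the separated molecules, by 7.0 kcal/mol.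

The drawing shows where the step leads: the product `CC[C@@H:3]1[CH2:6][CH:2]=[CH:5][C@H:7](C#N)[S:9]1` is a six-membered ring with the ethyl group on C3, the cyano group on C7 and a double bond between C2 and C5. Read round from sulfur, the ring runs S9, C3, C6, C2, C5, C7 and back to S9. Two levels carry a value for this end of the path. The step shows a reaction energy of -34.1 kcal/mol between the minima at the two ends of the path, in electronic energy at B3LYP-D3(BJ)/def2-SVP in the gas phase. The path has a reaction energy of -38.2 kcal/mol between the minima at the two ends of the path, in electronic energy at ωB97M-V/def2-TZVP//B3LYP-D3(BJ)/def2-SVP in the gas phase.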